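`CC[C:5]([CH:1]=[CH2:9])=[CH2:4].N#C/[CH:3]=[CH:6]\C#N`

Let us start with the bonds. C9-C3 forms and C4-C6 forms; these are the two new bonds between the diene `CC[C:5]([CH:1]=[CH2:9])=[CH2:4]` and its partner `N#C/[CH:3]=[CH:6]\C#N`. Inside the diene, C9-C1 drops to a single bond and C5-C4 drops to a single bond, while C1-C5 rises to a double bond. In the dinitrile, C3-C6 drops to a single bond. We write the whole step as `CC[C:5]([CH:1]=[CH2:9])=[CH2:4].N#C/[CH:3]=[CH:6]\C#N>>CC[C:5]1=[CH:1][CH2:9][C@H:3](C#N)[C@H:6](C#N)[CH2:4]1`. The ethyl group stands on C5, and each of C3 and C6 bears a cyano group. The product `CCC1=CC[C@H](C#N)[C@H](C#N)C1` is a cyclohexene with the two cyano groups on neighbouring carbons.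

At the saddle point the reacting atoms C1, C9, C3, C6, C4 and C5 form a ring of six atoms, and the approach we have located is the exo one. The saddle point and the minima on both sides were optimised at B3LYP-D3(BJ)/def2-SVP in the gas phase; every other level we bring in is a single point on those structures.

Now the questions for the board. How high is the barrier at the level of the geometries? What does each of the other levels give for this same saddle point? Which way, and by how much, does each one shift the number?

Before any energy, our convention: barriers are counted from the separated molecules; unless something else is named they are given in electronic energy, in the gas phase, at B3LYP-D3(BJ)/def2-SVP. For the climb itself, the calculation gives a barrier in electronic energy above the separated molecules at B3LYP-D3(BJ)/def2-SVP in the gas phase that comes to 10.6 kcal/mol. With the same functional name and basis set, but the plain variant, we get a barrier in electronic energy above the separated molecules at B3LYP/def2-SVP//B3LYP-D3(BJ)/def2-SVP in the gas phase that comes to 20.5 kcal/mol. Next on the board comes a barrier in electronic energy above the separated molecules at M06-2X/6-31G(d)//B3LYP-D3(BJ)/def2-SVP in the gas phase that comes to 12.9 kcal/mol. Beside it we write a barrier in electronic energy above the separated molecules at M06-2X/def2-TZVP//B3LYP-D3(BJ)/def2-SVP in the gas phase that comes to 16.0 kcal/mol.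

The reaction energies get their own corner. At the level of the geometries we find a reaction energy of -47.2 kcal/mol in electronic energy between the separate, relaxed molecules of the two sides at B3LYP-D3(BJ)/def2-SVP in the gas phase. Then we have a reaction energy of -39.0 kcal/mol in electronic energy between the separate, relaxed molecules of the two sides at B3LYP/def2-SVP//B3LYP-D3(BJ)/def2-SVP in the gas phase. The third entry is a reaction energy of -53.8 kcal/mol in electronic energy between the separate, relaxed molecules of the two sides at M06-2X/6-31G(d)//B3LYP-D3(BJ)/def2-SVP in the gas phase, and the fourth is a reaction energy of -48.5 kcal/mol in electronic energy between the separate, relaxed molecules of the two sides at M06-2X/def2-TZVP//B3LYP-D3(BJ)/def2-SVP in the gas phase.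

Now the shifts, in the same order of levels. In electronic energy in the gas phase, the change from B3LYP-D3(BJ)/def2-SVP to B3LYP/def2-SVP//B3LYP-D3(BJ)/def2-SVP raises the barrier, counted from the separated molecules, by 10.0 kcal/mol. In electronic energy in the gas phase, the change from B3LYP-D3(BJ)/def2-SVP to M06-2X/6-31G(d)//B3LYP-D3(BJ)/def2-SVP raises the barrier, counted from the separated molecules, by 2.3 kcal/mol. In electronic energy in the gas phase, the change from B3LYP-D3(BJ)/def2-SVP to M06-2X/def2-TZVP//B3LYP-D3(BJ)/def2-SVP raises the barrier, counted from the separated molecules, by 5.4 kcal/mol.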